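From `FC(F)[C:5]#[N+:6][S-:9].C[CH:2]=[O:3]>>C[C@@H:2]1[S:9][N:6]=[C:5](C(F)F)[O:3]1` the bonds to be made are C5-O3, between the nitrile carbon and the carbonyl oxygen, and S9-C2, between the terminal sulfur and the carbonyl carbon. The bonds that give way are C5-N6, drawn triple, which drops to a double bond, and O3-C2, drawn double, which drops to a single bond. The step drawn here, read from left to right, is a 1,3-dipolar cycloaddition of a nitrile sulfide to a carbonyl group.

Take the partners one at a time. The first is `FC(F)[C:5]#[N+:6][S-:9]`, a chain of three reacting atoms: C5, N6 and S9. N6 stands in the middle and bears a formal plus charge, and it carries no substituent. S9 stands at the end, bears a formal minus charge and has N6 as its one neighbour. C5 stands at the other end and carries a difluoromethyl group, whose carbon holds two fluorines and one hydrogen.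

The second partner is `C[CH:2]=[O:3]`, acetaldehyde. Its carbonyl carbon C2 carries a methyl group and one hydrogen, and its oxygen O3 has C2 as its one neighbour.

The product is `C[C@H:2]1[O:3][C:5](C(F)F)=[N:6][S:9]1`, a five-membered ring with two carbons, one oxygen, one nitrogen and one sulfur. Walking round it by labels, the ring runs from C2 to S9, on to N6, on to C5, on to O3 and back to C2. The link between sulfur and nitrogen is drawn single on both sides of the arrow. The formal charges on N6 and S9 are gone in the drawn product. C5 now has three neighbours: the difluoromethyl carbon, N6 and O3. The sulfur has ended up on the aldehyde carbon and the aldehyde oxygen on the nitrile carbon. C2 now has four different neighbours, namely the methyl group, its hydrogen, O3 and S9, and the product is drawn with one definite configuration at that centre.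

At B3LYP-D3(BJ)/def2-SVP in the gas phase: electronic energies, counted from the complex of the two partners; a bond's progress is the share made of its change in Wiberg bond order between the path's two ends. The step has a barrier of 11.9 kcal/mol and a reaction energy of -26.5 kcal/mol. The saddle point has C5-O3 at 1.94 Å (bond order 0.31) and S9-C2 at 2.63 Å (bond order 0.33). 32%: so far, on the mean, the two forming bonds have come at the saddle point; over 56 steps of the class, computed alike, the median is 32%, and the middle eight tenths run from 29% to 34%: this step lies inside that span. These steps split at their median reaction energy, -23.5 kcal/mol: the more downhill half has its saddle points at a median of 31%, the other half at 32%: within a point of each other: in this class the two halves do not part; this step is of the more downhill half. Three classes computed alike, in the order of their median reaction energies, each with that median and with the median of how far the bonds have come at its saddle points: 44 steps of the kind an uncatalysed four-centre hydrosilylation of a carbonyl group: -36.5 kcal/mol, 42%; this step's own class, 56 steps: -23.5 kcal/mol, 32%; 201 steps of the kind a loss of carbon dioxide from a 1,3,4-oxathiazol-2-one to a nitrile sulfide: +8.4 kcal/mol, 62%. Within 3 points of the median of this step's class: there lie eight of ten or more of its steps, and so much a next step of the class has to allow for. For steps of this kind the more reliable ωB97M-V/def2-TZVP puts the reaction energy about 13 kcal/mol lower than B3LYP-D3(BJ)/def2-SVP does, which would make it about -40 kcal/mol for this step. At ωB97M-V/def2-TZVP the median reaction energy for this step's class would be about -36 kcal/mol in place of -23.5 kcal/mol. At ωB97M-V/def2-TZVP the median reaction energy for the loss of carbon dioxide from a 1,3,4-oxathiazol-2-one to a nitrile sulfide would be about +17 kcal/mol in place of +8.4 kcal/mol.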